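`CC(C)(C)O[C:2]1=[CH:1][CH2:9][N:7]=[N:6][C@@H:8]1C`

Reading the ring: a tert-butoxy group sits on C2, a methyl group and one hydrogen sit on C8, C1 carries one hydrogen, and C9 is a plain methylene bonded to N7. The step as drawn is `CC(C)(C)O[C:2]1=[CH:1][CH2:9][N:7]=[N:6][C@@H:8]1C>>CC(C)(C)O/[C:2](=[CH:8]/C)[CH:1]=[CH2:9].[N:6]#[N:7]`. The six-membered ring on the left runs C2, C1, C9, N7, N6, C8 and back to C2. On the right, the tert-butoxy group is still on C2 and the methyl group is still on C8.

Two bonds break, C8-N6 and C9-N7. C8-C2 rises to a double bond, C1-C9 rises to a double bond, and C2-C1 drops to a single bond. N7-N6 becomes the triple bond of dinitrogen. The step drawn here, read from left to right, is a retro-Diels-Alder loss of dinitrogen from a 3,6-dihydropyridazine to a diene.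

The saddle point and the minima on both sides were optimised at B3LYP-D3(BJ)/def2-SVP in the gas phase. Every other level below is a single point on those geometries. Open questions for these notes: How high is the barrier? How much energy lies between the two sides? Which way does the barrier shift once the dispersion term is gone, and by how much? What happens to both numbers at the remaining level?

What follows is electronic energy at B3LYP-D3(BJ)/def2-SVP in the gas phase wherever nothing else is named, with each barrier counted from the reactant at its lowest located minimum. Getting from `C[C@H]1N=NCC=C1OC(C)(C)C` to the saddle point takes a barrier in electronic energy above the reactant at its lowest located minimum at B3LYP-D3(BJ)/def2-SVP in the gas phase that comes to 13.7 kcal/mol. The step as a whole comes with a reaction energy of -30.0 kcal/mol in electronic energy between the separate, relaxed molecules of the two sides at B3LYP-D3(BJ)/def2-SVP in the gas phase.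

Now the dispersion term comes off. For the saddle point, this calculation has a barrier in electronic energy above the reactant at its lowest located minimum at B3LYP/def2-SVP//B3LYP-D3(BJ)/def2-SVP in the gas phase that comes to 14.4 kcal/mol. The whole step then carries a reaction energy of -33.7 kcal/mol in electronic energy between the separate, relaxed molecules of the two sides at B3LYP/def2-SVP//B3LYP-D3(BJ)/def2-SVP in the gas phase. At B3LYP-D3(BJ)/def2-SVP, in electronic energy, the D3(BJ) dispersion term moves the barrier, counted from the reactant at its lowest located minimum, by 0.6 kcal/mol, which counts as about the same.

One more single point remains on my list. The saddle point here stands at a barrier in electronic energy above the reactant at its lowest located minimum at ωB97X-D/def2-SVP//B3LYP-D3(BJ)/def2-SVP in the gas phase that comes to 19.8 kcal/mol. For the whole step, the same single points come to a reaction energy of -27.4 kcal/mol in electronic energy between the separate, relaxed molecules of the two sides at ωB97X-D/def2-SVP//B3LYP-D3(BJ)/def2-SVP in the gas phase. Going from B3LYP-D3(BJ)/def2-SVP to ωB97X-D/def2-SVP//B3LYP-D3(BJ)/def2-SVP, in electronic energy in the gas phase, raises the barrier, counted from the reactant at its lowest located minimum, by 6.1 kcal/mol. Outside that comparison, ωB97M-V/def2-TZVP, which benchmarks usually find more accurate, gives this step a reaction energy of -34.6 kcal/mol on the same geometries.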